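At the reactant end of the path stand two separate molecules, the aryl azide `Fc1ccc([N:8]=[N+:9]=[N-:1])cc1` and the alkyne `C[C:3]#[C:2]CO`. In the azide, N8 carries the fluorophenyl ring, N9 is the central nitrogen with the formal positive charge, and N1 is the terminal nitrogen with the formal negative charge. In the alkyne, C3 bears a methyl group and C2 bears the hydroxymethyl group. The product `C[c:3]1[n:8](-c2ccc(F)cc2)[n:9][n:1][c:2]1CO` is a triazole, a ring of five atoms in which N8, N9, N1, C2 and C3 are linked in that sequence. Reading the two drawings against each other gives the list of changes. N8-C3 forms and N1-C2 forms, so the aryl-bearing nitrogen ends up next to the methyl-bearing carbon and the terminal nitrogen next to the carbon with the hydroxymethyl group. The triple bond of the alkyne becomes a ring bond of the triazole, and the two nitrogen-nitrogen bonds of the azide become ring bonds as well. At the saddle point the reacting atoms form a ring of five atoms.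

Three questions are open. How high is the barrier? Where on the path does the transition state lie? How far has each of the two new bonds come at a given point? Two conventions are needed for the answers: bond orders are Wiberg bond orders in the IAO basis and charges are IAO charges, and energies are given in electronic energy at B3LYP-D3(BJ)/def2-SVP in the gas phase, unless something else is named, and a barrier is counted from the complex of the two partners.

The place to look near the start of the stretch is the pair of contacts between the ends of the azide and the alkyne carbons. In the calculation, 3% into the stretch of the path in which the bonds change, the electronic energy at B3LYP-D3(BJ)/def2-SVP in the gas phase stands at 15.9 kcal/mol above the complex of the two partners; N8-C3 is 2.52 Å long (bond order 0.07), N1-C2 is 2.46 Å long (0.08).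

Next comes the top of the profile. According to the computed path, the transition state lies at 28% of the stretch of the path in which the bonds change, and judged by how far the bond changes have come, the transition state is early. The climb comes out as a barrier of 21.6 kcal/mol in electronic energy above the complex of the two partners at B3LYP-D3(BJ)/def2-SVP in the gas phase. A single-point energy on the same geometries gives a barrier of 25.4 kcal/mol in electronic energy above the complex of the two partners at ωB97M-V/def2-TZVP//B3LYP-D3(BJ)/def2-SVP in the gas phase.

Is there any intermediate between the saddle point and the triazole? As for the form of the profile, the path runs in one stage.

The progress of each new bond can be located separately. For the bond at the aryl-bearing nitrogen, N8-C3 reaches half of its change at 59% of the stretch of the path in which the bonds change. For the bond at the terminal nitrogen, N1-C2 reaches half of its change at 49% of that stretch.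

What remains is to look at the same two contacts on the product side of the saddle point, close to these marks, where the lengths and bond orders show how much of the ring is already there. At that place, 48% into the stretch of the path in which the bonds change, the electronic energy at B3LYP-D3(BJ)/def2-SVP in the gas phase stands at 14.5 kcal/mol above the complex of the two partners; N8-C3 is 2.10 Å long (bond order 0.46), N1-C2 is 1.82 Å long (0.66).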